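A: Take the bonds to be made and broken in `C[Si](C)(C)[C:3]1=[CH:10][C@H:11]2[CH:4]=[CH:1][C@@H:8]1[CH2:2][CH2:5]2>>C[Si](C)(C)[c:3]1[cH:10][cH:11][cH:4][cH:1][cH:8]1.[CH2:2]=[CH2:5]`. C11-C5 and C8-C2 break. No bond forms between atoms that start apart: what is made here is extra order in bonds already present.

B: Where do the two breaking bonds sit in the drawing?

A: Each runs from a bridgehead carbon into the saturated bridge. C8 and C11 are the bridgeheads, and three bridges join them: C3 with C10, C1 with C4, C2 with C5. The first two bridges are drawn as double bonds, C10-C3 and C1-C4. The third is a pair of methylene carbons, joined by a single bond.

B: And the trimethylsilyl group?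

A: It stands on C3, which is bonded to C8 and to C10. So C8 has the silicon-bearing carbon as a neighbour, and C11 has not. The silicon group touches neither breaking bond directly.

B: What do the two fragments look like at the end?

A: The ring C3, C10, C11, C4, C1, C8 has six carbons, and it ends as the benzene ring of `C[Si](C)(C)[c:3]1[cH:10][cH:11][cH:4][cH:1][cH:8]1`, with the silyl group still on C3. The bridge leaves as ethene, `[CH2:2]=[CH2:5]`. C2-C5 rises to a double bond. C11-C10, C11-C4, C3-C8 and C8-C1 gain double-bond character, and C10-C3 and C1-C4, drawn double at the start, become bonds of the benzene ring.

B: So one molecule gives two, and every ring carbon stays in the ring. How high is the barrier to this step?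

A: No structure was relaxed in a solvent: each number there rests on single points at the gas-phase geometries and is set against the gas phase; energies are electronic, at B3LYP-D3(BJ)/def2-SVP, the barrier counted from the minimum at the reactant end of the path; 0.5 kcal/mol or less counts as about the same.

B: For the departure of the bridge, the calculation finds a barrier of 29.7 kcal/mol in the gas phase.

A: Acetonitrile lowers the barrier by 0.6 kcal/mol in the conductor-like model and leaves it unchanged to the tenth of a kcal/mol in SMD: the second counts as about the same as in the gas phase.

B: Toluene lowers the barrier by 0.3 kcal/mol in the conductor-like model and raises it by 0.5 kcal/mol in SMD: both count as about the same as in the gas phase.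

A: Between the two solvents in the conductor-like model the barrier differs by 0.3 kcal/mol, which counts as about the same.

B: By charge is meant the IAO charge.

A: The labelled atoms are the ring carbons C3, C10, C11, C4, C1 and C8 and the bridge carbons C2 and C5, and at them C11-C5 and C8-C2 break, while C11-C10, C11-C4, C3-C8, C8-C1, C10-C3, C1-C4 and C2-C5 change their bond order.

B: The labelled atoms bear about as much charge, whatever its sign, at the transition state as at the reactant end of the path.

A: In every 100 steps computed alike whose labelled atoms bear about as much charge, signs aside, at the transition state, acetonitrile in the conductor-like model lowers the barrier in 51, raises it in 16 and leaves it about the same in 33: this step belongs to the 51 with the lower barrier; in SMD acetonitrile leaves this step's barrier about the same.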